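Let us start with what is drawn. In `C#[C:5][C:4](C)(C)[N:9]=[C:6]=O` the carbon C4 carries two methyl groups, the ethynyl carbon C5 and the nitrogen N9. N9 is doubly bonded to C6, and C6 is doubly bonded to an oxygen, so we have an isocyanate group hanging on a quaternary carbon next to an alkyne.

Now the product, `C#[C:5][C:6](=O)[N:9]=[C:4](C)C`. The ethynyl group sits on the carbonyl carbon, and the two methyl groups stay on C4. We read the bond changes off the two drawings. C6-C5 forms. C4-C5 breaks. C4-N9 rises to a double bond, and C6-N9 drops to a single bond. The ethynyl group therefore walks from C4 across N9 to C6, and at the saddle point the reacting atoms C4, C5, C6 and N9 form a ring of four atoms.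

The saddle point and the minima on both sides of it are optimised at B3LYP-D3(BJ)/def2-SVP; each further level is a single point on those structures. What do we want to know? How high is the climb for this shift of the ethynyl group, how does the product end lie against the reactant end, and how far apart are the numbers from one level to another?

We fix our convention: unless something else is named, an energy here is an electronic energy at B3LYP-D3(BJ)/def2-SVP in the gas phase, and a barrier is counted from the minimum at the reactant end of the path.

We take the barriers one level after another, and keeping the structures of the saddle point and of the minima on both sides as B3LYP-D3(BJ)/def2-SVP gave them, the barrier in electronic energy above the minimum at the reactant end of the path in the gas phase is 69.9 kcal/mol at B3LYP-D3(BJ)/def2-SVP, 70.4 kcal/mol at B3LYP/def2-SVP, 73.0 kcal/mol at M06-2X/def2-TZVP and 70.6 kcal/mol at ωB97M-V/def2-TZVP.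

Then the reaction energies. The geometry's own level yields a 10.3 kcal/mol reaction energy in electronic energy between the minima at the two ends of the path at B3LYP-D3(BJ)/def2-SVP in the gas phase. Next we write a 9.4 kcal/mol reaction energy in electronic energy between the minima at the two ends of the path at B3LYP/def2-SVP//B3LYP-D3(BJ)/def2-SVP in the gas phase. Below it comes a 12.6 kcal/mol reaction energy in electronic energy between the minima at the two ends of the path at M06-2X/def2-TZVP//B3LYP-D3(BJ)/def2-SVP in the gas phase. The fourth entry on our board is an 11.1 kcal/mol reaction energy in electronic energy between the minima at the two ends of the path at ωB97M-V/def2-TZVP//B3LYP-D3(BJ)/def2-SVP in the gas phase.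

Now the shifts of the barrier against the geometry's own level, in the same order. Going from B3LYP-D3(BJ)/def2-SVP to B3LYP/def2-SVP//B3LYP-D3(BJ)/def2-SVP, in electronic energy in the gas phase, moves the barrier, counted from the minimum at the reactant end of the path, by 0.5 kcal/mol, which counts as about the same. Going from B3LYP-D3(BJ)/def2-SVP to M06-2X/def2-TZVP//B3LYP-D3(BJ)/def2-SVP, in electronic energy in the gas phase, raises the barrier, counted from the minimum at the reactant end of the path, by 3.1 kcal/mol. Going from B3LYP-D3(BJ)/def2-SVP to ωB97M-V/def2-TZVP//B3LYP-D3(BJ)/def2-SVP, in electronic energy in the gas phase, moves the barrier, counted from the minimum at the reactant end of the path, by 0.7 kcal/mol, which counts as about the same.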